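Look at the groups around the reacting atoms in `CC(=O)[C:7]#[N+:4][S-:3].C[C:6](c1ncco1)=[O:1]>>CC(=O)[C:7]1=[N:4][S:3][O:1][C@@:6]1(C)c1ncco1`. You see an acetyl group on C7, the carbon end of the chain C7, N4, S3, where N4 carries a formal plus charge and S3 a formal minus charge. And the other molecule? It is a ketone: C6 carries a methyl group and an oxazole ring, attached through the ring carbon that lies between the ring nitrogen and the ring oxygen, and O1 is its carbonyl oxygen. The step drawn here, read from left to right, is a 1,3-dipolar cycloaddition of a nitrile sulfide to a carbonyl group. This way round is one of two ways in which these two partners could add; calculation alone does not settle which way such partners take in an experiment. Which bonds change? Two bonds form, C7-C6 and S3-O1. C7-N4 goes from a triple bond to a double bond as drawn, and C6-O1 drops to a single bond. What is new in the product? You now have a five-membered ring of C7, N4, S3, O1 and C6, with no formal charges. C6 now bears four single bonds, to C7, O1, the methyl group and the oxazole ring, and S3 bears single bonds to N4 and O1. Electronic energies in the gas phase, barriers from the separated molecules; both levels on geometries from B3LYP-D3(BJ)/def2-SVP. This step's barrier is 21.3 kcal/mol at M06-2X/def2-TZVP and 18.4 kcal/mol at ωB97M-V/def2-TZVP: it moves by -2.9 kcal/mol. In its class the 52 steps computed alike have a median move of -1.9 kcal/mol; eight of ten of those steps lie between -2.4 kcal/mol and -1.4 kcal/mol: this step lies under the lower end of that span. Take the barrier at M06-2X/def2-TZVP of a next step computed alike and add the median of its class; the barrier at ωB97M-V/def2-TZVP should lie within 0.5 kcal/mol of that: in eight of ten cases or more a counted step stayed within the allowance. Taken as it is, this step's barrier at M06-2X/def2-TZVP misses the one at ωB97M-V/def2-TZVP by 2.9 kcal/mol; once the median is added the distance is 1.0 kcal/mol (the sum: 19.4 kcal/mol): outside the allowance. This step does not belong to the 52 steps counted.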